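`Br[C:6]#[N+:4][O-:1].COc1ccc(C[C:2]#[CH:5])cc1`

Two new bonds have to be made, C6-C2 and O1-C5, and they can be read off the reaction as drawn: `Br[C:6]#[N+:4][O-:1].COc1ccc(C[C:2]#[CH:5])cc1>>COc1ccc(C[c:2]2[c:6](Br)[n:4][o:1][cH:5]2)cc1`. As drawn, from left to right, this step is a 1,3-dipolar cycloaddition of a nitrile oxide to an alkyne. No bond breaks outright. Beside the two new bonds, C6-N4 drops to a double bond and C2-C5 drops to a double bond, with the bonds of the new ring written out in alternating form.

Take the two starting materials in turn. The first, `[O-:1][N+:4]#[C:6]Br`, is a chain of four atoms: bromine on C6, C6 triple-bonded to N4, and N4 bonded to O1. As drawn, N4 carries a formal positive charge and O1 a formal negative charge. Bromine is the one substituent at the reacting carbon C6. The second, `[CH:5]#[C:2]Cc1ccc(OC)cc1`, is a terminal alkyne. C5 is the end carbon and bears one hydrogen. C2 is the inner alkyne carbon and bears a methylene group, and that methylene links it to a benzene ring with a methoxy group in the para position. No bond of the methylene group, the benzene ring or the methoxy group changes.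

The labels give the pairing: the carbon end of the first molecule, C6, meets the inner alkyne carbon C2, and its oxygen end, O1, meets the end carbon C5. New in `COc1ccc(C[c:2]2[cH:5][o:1][n:4][c:6]2Br)cc1` is a five-membered isoxazole ring of O1, N4, C6, C2 and C5. In it C6 bears the bromine, C2 the methylene group and C5 its hydrogen, and the formal charges on N4 and O1 are gone.

Geometries from B3LYP-D3(BJ)/def2-SVP; on them electronic energies in the gas phase, barriers from the separated molecules. At M06-2X/def2-TZVP this step's barrier is 14.7 kcal/mol, at ωB97M-V/def2-TZVP 11.3 kcal/mol: a move by -3.4 kcal/mol. For that change the class's median is -3.0 kcal/mol over 117 steps computed alike; eight of ten lie between -3.8 kcal/mol and -1.5 kcal/mol; this step lies inside that span. A next step of this class computed alike: its barrier at M06-2X/def2-TZVP plus the class's median, give or take 1.5 kcal/mol, is what to expect at ωB97M-V/def2-TZVP: it held in eight of ten or more of these steps. This step's own sum, 11.7 kcal/mol, misses its barrier at ωB97M-V/def2-TZVP by 0.4 kcal/mol: within the allowance; with nothing added the two barriers lie 3.4 kcal/mol apart; this step is one of the 117 steps counted.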